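In `CC(C)/[C:10](=[C:5](\C)[N-:8][N+:9]#[C:6]C)[CH3:1]>>CC(C)[C:10](/[C:5](C)=[N:8]\[N:9]=[CH:6]\C)=[CH2:1]`, H1-C1 has to break and H1-C6 has to form. The step drawn here, read from left to right, is a [1,6] shift of hydrogen from a methyl group, cis to the dipole on the far carbon of the vinyl group, to the nitrile carbon of an N-vinyl nitrile imine, giving an azine. This shift is one of two rival steps of this nitrile imine, and this calculation does not show it to beat the other, ring closure to a 4H-pyrazole.

I go back to the drawing and walk along the chain. C1 is a methyl carbon on C10. C10 also carries an isopropyl group and is double-bonded to C5. C5 carries a methyl group and N8. N8 bears the negative formal charge and joins N9, which bears the positive one. N9 is triple-bonded to C6, and C6 carries a methyl group. Now the right-hand side. C1-C10 rises to a double bond. C10-C5 drops to a single bond. C5-N8 rises to a double bond. N9-C6 is drawn triple on the left and double on the right. Both formal charges are gone.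

That settles the bonds. Three questions stay open. How high is the saddle point of this shift? Where does that saddle point stand in each kind of energy? From which point do I count?

I fix the convention now: unless something else is named, barriers are counted from the reactant at its lowest located minimum and given in electronic energy, in the gas phase, at ωB97M-V/def2-TZVP//B3LYP-D3(BJ)/def2-SVP. On that footing the calculation gives a barrier that comes to 23.8 kcal/mol in electronic energy above the reactant at its lowest located minimum at ωB97M-V/def2-TZVP//B3LYP-D3(BJ)/def2-SVP in the gas phase.

I take the kinds of energy one at a time. Zero-point energy comes in next, and the shift has a barrier that comes to 21.0 kcal/mol in electronic energy with zero-point energy above the reactant at its lowest located minimum at ωB97M-V/def2-TZVP//B3LYP-D3(BJ)/def2-SVP in the gas phase.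

Enthalpy is next on my list. The enthalpy of activation is the difference in enthalpy between the transition state and the reactant. For this saddle point I write down a barrier that comes to 20.2 kcal/mol in enthalpy above the reactant at its lowest located minimum at ωB97M-V/def2-TZVP//B3LYP-D3(BJ)/def2-SVP in the gas phase.

Now free energy. The harmonic treatment gives a barrier that comes to 22.5 kcal/mol in free energy (harmonic, 1 atm) above the reactant at its lowest located minimum at ωB97M-V/def2-TZVP//B3LYP-D3(BJ)/def2-SVP in the gas phase.

I change the standard state and keep the harmonic modes. That gives a barrier that comes to 22.5 kcal/mol in free energy (harmonic, 1 M) above the reactant at its lowest located minimum at ωB97M-V/def2-TZVP//B3LYP-D3(BJ)/def2-SVP in the gas phase.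

Then I turn to the low modes. The treatment after Grimme gives a barrier that comes to 22.0 kcal/mol in free energy (low modes after Grimme, 1 atm) above the reactant at its lowest located minimum at ωB97M-V/def2-TZVP//B3LYP-D3(BJ)/def2-SVP in the gas phase.

One change remains, the standard state again. I note a barrier that comes to 22.0 kcal/mol in free energy (low modes after Grimme, 1 M) above the reactant at its lowest located minimum at ωB97M-V/def2-TZVP//B3LYP-D3(BJ)/def2-SVP in the gas phase.

On to the starting point. There is one reactant molecule here, and every count so far began at its lowest located minimum. The minimum at the reactant end of the path is a starting point of its own. Counted from there, the shift has a barrier that comes to 22.0 kcal/mol in electronic energy above the minimum at the reactant end of the path at ωB97M-V/def2-TZVP//B3LYP-D3(BJ)/def2-SVP in the gas phase.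

Where does the step lead? I go to the azine.

The step has a -24.0 kcal/mol reaction energy in electronic energy between the minima at the two ends of the path at B3LYP-D3(BJ)/def2-SVP in the gas phase.

The shift shows a -30.5 kcal/mol reaction energy in electronic energy between the minima at the two ends of the path at ωB97M-V/def2-TZVP//B3LYP-D3(BJ)/def2-SVP in the gas phase.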